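Two bonds form in `Cl/[CH:4]=[CH:8]/[CH:2]=[CH2:1].c1cc(C[CH:5]=[O:7])co1>>Cl[C@H:4]1[CH:8]=[CH:2][CH2:1][C@H:5](Cc2ccoc2)[O:7]1`: C1-C5 and C4-O7. C4 carries the chlorine. C5 is the aldehyde carbon, and it carries a methylene group attached to a furan ring. C5-O7 drops to a single bond. C1-C2 and C8-C4 each drop to a single bond as well, and C2-C8 rises to a double bond. O7, C4, C8, C2, C1 and C5 make up a ring of six atoms in the product. The step drawn here, read from left to right, is a hetero-Diels-Alder reaction of a diene with a heterodienophile.

How high does the saddle point between these two ends lie? What does that height read once the kind of energy is named, and how does it read at another level of theory?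

Unless something else is named, barriers are counted from the separated molecules and given in electronic energy, in the gas phase, at ωB97M-V/def2-TZVP//B3LYP-D3(BJ)/def2-SVP. On this convention, the calculation arrives at a barrier of 22.5 kcal/mol in electronic energy above the separated molecules at ωB97M-V/def2-TZVP//B3LYP-D3(BJ)/def2-SVP in the gas phase.

Zero-point energy is the next term to enter, and with it the saddle point stands at a barrier of 24.9 kcal/mol in electronic energy with zero-point energy above the separated molecules at ωB97M-V/def2-TZVP//B3LYP-D3(BJ)/def2-SVP in the gas phase. The enthalpy of activation is the enthalpy difference between the saddle point and the separated molecules, with zero-point and thermal terms included. For this step, the computed value is a barrier of 23.8 kcal/mol in enthalpy above the separated molecules at ωB97M-V/def2-TZVP//B3LYP-D3(BJ)/def2-SVP in the gas phase. Harmonic free energy is the next kind, and here the step has a barrier of 39.0 kcal/mol in free energy (harmonic, 1 atm) above the separated molecules at ωB97M-V/def2-TZVP//B3LYP-D3(BJ)/def2-SVP in the gas phase. The barrier, counted from the separated molecules, rises by 16.5 kcal/mol when free energy (harmonic, 1 atm) takes the place of electronic energy at B3LYP-D3(BJ)/def2-SVP in the gas phase. Treating the low modes after Grimme brings a barrier of 39.5 kcal/mol in free energy (low modes after Grimme, 1 atm) above the separated molecules at ωB97M-V/def2-TZVP//B3LYP-D3(BJ)/def2-SVP in the gas phase. Turning to the standard state, the harmonic treatment yields a barrier of 37.1 kcal/mol in free energy (harmonic, 1 M) above the separated molecules at ωB97M-V/def2-TZVP//B3LYP-D3(BJ)/def2-SVP in the gas phase, and the treatment after Grimme yields a barrier of 37.6 kcal/mol in free energy (low modes after Grimme, 1 M) above the separated molecules at ωB97M-V/def2-TZVP//B3LYP-D3(BJ)/def2-SVP in the gas phase.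

The geometries now stay fixed while the method of the energy evaluation is exchanged. Level after level on the same structures (the saddle point and the minima on both sides, from B3LYP-D3(BJ)/def2-SVP), the barrier in electronic energy above the separated molecules in the gas phase reads 17.1 kcal/mol at B3LYP-D3(BJ)/def2-SVP, 26.0 kcal/mol at B3LYP/6-31G(d), 15.1 kcal/mol at PBE0-D3(BJ)/def2-SVP, 22.1 kcal/mol at ωB97X-D/6-311+G(d,p) and 22.5 kcal/mol at ωB97M-V/def2-TZVP. Each of these can also be set against the level that produced the geometries. In electronic energy in the gas phase, the change from B3LYP-D3(BJ)/def2-SVP to B3LYP/6-31G(d)//B3LYP-D3(BJ)/def2-SVP raises the barrier, counted from the separated molecules, by 8.9 kcal/mol. The two remaining comparisons run in opposite directions: in electronic energy in the gas phase, the change from B3LYP-D3(BJ)/def2-SVP to PBE0-D3(BJ)/def2-SVP//B3LYP-D3(BJ)/def2-SVP lowers the barrier, counted from the separated molecules, by 2.0 kcal/mol, and in electronic energy in the gas phase, the change from B3LYP-D3(BJ)/def2-SVP to ωB97X-D/6-311+G(d,p)//B3LYP-D3(BJ)/def2-SVP raises the barrier, counted from the separated molecules, by 5.0 kcal/mol.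

Where does the step lead once the ring has closed? The path shows a reaction energy of -29.9 kcal/mol in electronic energy between the minima at the two ends of the path at B3LYP-D3(BJ)/def2-SVP in the gas phase. The step ends with a reaction energy of -31.9 kcal/mol in electronic energy between the minima at the two ends of the path at ωB97M-V/def2-TZVP//B3LYP-D3(BJ)/def2-SVP in the gas phase.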